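Let us put the reactant on the board and read it as drawn: `C=[CH:8]/[N:7]=[CH:5]\C`. C8 is a vinylic carbon. It carries H8, it is doubly bonded to a terminal methylene carbon, and it is singly bonded to N7. N7 in turn is doubly bonded to C5, and C5 bears one hydrogen and a methyl group. The product is `C=[C-:8]/[NH+:7]=[CH:5]\C`. Here N7 carries the former H8 and a formal positive charge, and C8 carries a formal negative charge. The carbon skeleton is drawn the same on both sides. Only one hydrogen moves, between two atoms that are direct neighbours: C8-H8 breaks and N7-H8 forms.

What would one expect from the structures alone? The forecaster reasoned that no outside base or acid takes part, so that H8 should pass through a bridging position between C8 and N7. It thought that such a shift between neighbouring atoms would be costly in itself. The forecaster argued that the charge-separated product should lie well above the reactant, and it reasoned that this would add to the height of the barrier. The forecaster inferred that so endothermic a step should have a late transition state. On the sequence, it expected C8-H8 to change before N7-H8, since the hydrogen would have to leave carbon before the nitrogen lone pair could bind it. The forecaster pictured a single smooth stage, because both changes should be coupled through the same migrating hydrogen.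

Now we walk along the computed path, and two conventions come before any number. For the energies, the level is B3LYP-D3(BJ)/def2-SVP in the gas phase and the energies are given in electronic energy, unless something else is named; a barrier is counted from the minimum at the reactant end of the path. For the bonds, by bond order is meant the Wiberg bond order in the IAO basis.

We stop at a point near the reactant end of the stretch and look at where H8 stands between its two partners: 18% into the stretch of the path in which the bonds change, the electronic energy at B3LYP-D3(BJ)/def2-SVP in the gas phase stands at 51.7 kcal/mol above the minimum at the reactant end of the path; N7-H8 is 1.49 Å long (bond order 0.09), C8-H8 is 1.21 Å long (0.79).

What should we watch next? The same two distances and the same two bond orders, now at the top of the profile: 59% into that stretch the energy stands at 78.6 kcal/mol; N7-H8 is 1.20 Å long (bond order 0.51), C8-H8 is 1.42 Å long (0.35).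

That point is the saddle, and the climb to it comes out as a 78.6 kcal/mol barrier in electronic energy above the minimum at the reactant end of the path at B3LYP-D3(BJ)/def2-SVP in the gas phase. A single-point energy on the same geometry yields an 82.8 kcal/mol barrier in electronic energy above the minimum at the reactant end of the path at ωB97M-V/def2-TZVP//B3LYP-D3(BJ)/def2-SVP in the gas phase. Against these heights, the blind forecast of 70.0 kcal/mol for the barrier in electronic energy above the minimum at the reactant end of the path at B3LYP-D3(BJ)/def2-SVP in the gas phase was 8.6 kcal/mol too low.

Where on the path does the top lie? As to its position, the blind forecast that the transition state would be late holds: judged by how far the bond changes have come, the transition state is late.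

How do the two bonds to H8 share the work? In the calculation C8-H8 and N7-H8 are about equally far along at the transition state. Concerning the sequence, the blind forecast that C8-H8 would change before N7-H8 along the path stays open: the calculation does not settle it.

That leaves the shape of the profile. The forecast that the path would run in one stage holds: the path has a single stage.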